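On seeing `FC(F)[CH:3]1[CH:9]=[CH:8][CH:7]=[CH:2]1` and `FC(F)[C:3]1=[CH:9][CH:8]=[CH:7][CH2:2]1`, the forecaster thought at once of a hydrogen shift around a cyclopentadiene ring. The drawn structures say what has to happen. In the reactant, C3 is the one saturated carbon of a five-membered ring; it bears the difluoromethyl group and H3. Its ring neighbours are C9 and C2. In the product, the former H3 stands on C2, and C3 is an unsaturated carbon that still bears the difluoromethyl group. The bond H3-C3 breaks and the bond H3-C2 forms. The ring's double bonds move along by one position. C3-C9 rises to a double bond and so does C8-C7. C9-C8 drops to a single bond and so does C7-C2.

The forecaster pictured the migrating hydrogen as a bridge between C2 and C3 at the saddle point. It reasoned that the small ring keeps these two carbons close, so that both partial bonds to H3 should stay rather short. The forecaster assumed that the product would be somewhat more stable than the reactant, since the substituent ends up on an unsaturated carbon of the diene. The forecaster inferred from this that the breaking bond to C3 should be a little shorter than the forming bond to C2. For the look of the transition state, the guess was central. On the barrier, the forecaster argued that the ring prepares the geometry for the migration, so that the climb should be moderate. The forecaster thought that the difluoromethyl group might take a little off that climb.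

The geometry comes before the energies. At the start, the optimised structure has H3-C3 at 1.11 Å at the reactant end of the path. At the saddle point, the forming bond is found as H3-C2 at 1.32 Å at the transition state. The forecast of 1.45 Å for H3-C2 came out 0.13 Å too long, which counts as a hit. The breaking bond appears there as H3-C3 at 1.32 Å. For this second distance, the forecast of 1.40 Å for H3-C3 came out 0.08 Å too long, which counts as a hit. Set side by side, H3-C2 at the transition state, 1.32 Å, and H3-C3, 1.32 Å, are about the same. When the shift is complete, the structure shows H3-C2 at 1.11 Å at the product end of the path.

How far have the bonds come in electronic terms? A convention is needed for that question: the charges are IAO charges and the bond orders are of Wiberg's kind, in the IAO basis, at B3LYP-D3(BJ)/def2-SVP. The bridging hydrogen is tied to the two carbons through H3-C2 with a bond order of 0.44 at the transition state and H3-C3 with a bond order of 0.43. Around the rest of the ring, the calculation finds C3-C9 with a bond order of 1.34, C9-C8 with a bond order of 1.46 and C8-C7 with a bond order of 1.45. The remaining ring bond that changes is C7-C2 with a bond order of 1.38. Counted as progress, H3-C2 has made 47% of its change in bond order, and H3-C3 has made 52% of its change in bond order. On average the two forming and breaking bonds stand at 50% of their change in bond order. The path runs in one stage. As to the place of the saddle point along the path, the blind forecast that the transition state would be central holds: this is a central transition state.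

The charges can be followed atom by atom. The hydrogen goes from a charge of 0.17 e on H3 at the reactant end of the path to a charge of 0.26 e on H3 at the transition state. The carbon that it leaves goes from a charge of -0.14 e on C3 at the reactant end of the path to a charge of -0.10 e on C3 at the transition state. The carbon that receives it goes from a charge of -0.15 e on C2 at the reactant end of the path to a charge of -0.20 e on C2 at the transition state.

What remains is the energy, and here too a convention comes in: unless something else is named, an energy here is an electronic energy at ωB97M-V/def2-TZVP on geometries from B3LYP-D3(BJ)/def2-SVP in the gas phase, and a barrier is counted from the reactant at its lowest located minimum. Between the two ends, the computed balance is a reaction energy of -1.0 kcal/mol in electronic energy between the separate, relaxed molecules of the two sides at ωB97M-V/def2-TZVP//B3LYP-D3(BJ)/def2-SVP in the gas phase. The climb to the saddle point comes out as a barrier of 27.9 kcal/mol in electronic energy above the reactant at its lowest located minimum at ωB97M-V/def2-TZVP//B3LYP-D3(BJ)/def2-SVP in the gas phase. The blind forecast of 25.0 kcal/mol for the barrier in electronic energy above the reactant at its lowest located minimum at ωB97M-V/def2-TZVP//B3LYP-D3(BJ)/def2-SVP in the gas phase came out 2.9 kcal/mol too low.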